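`C[B:9](c1cccc(F)c1)[CH2:7][C:6]#[N:8]`

Boron B9 carries three groups as drawn: a methyl group, a fluorophenyl ring and the methylene carbon C7. C7 stands next to the nitrile carbon C6, and C6 is triply bonded to the terminal nitrogen N8. The reaction as drawn is `C[B:9](c1cccc(F)c1)[CH2:7][C:6]#[N:8]>>C[B:9](c1cccc(F)c1)[N:8]=[C:6]=[CH2:7]`.

As drawn, from left to right, this step is a 1,3 shift of boron from carbon to nitrogen in alpha-boryl nitriles.

Reading the two sides against each other, B9-C7 breaks and B9-N8 forms. C7-C6 rises to a double bond, and C6-N8 drops to a double bond.

What should such a shift cost? The forecaster reasoned that the empty orbital on boron would let the nitrile nitrogen lone pair coordinate early. The forecaster pictured this binding while the boron-carbon bond was still present. It argued that the lone pair would have to bend toward boron, and that this bending would demand significant distortion. The forecaster concluded that these two effects would decide the height of the barrier.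

The balance of the step was a separate question. The forecaster reasoned that the boron-nitrogen bond would be strong and would carry donation from nitrogen into the empty boron orbital. It judged that this bond and the cumulated double bonds would outweigh the lost nitrile triple bond. The product should then lie below the reactant.

For the energies that follow, unless the sentence names something else, read every energy as electronic energy at ωB97M-V/def2-TZVP on geometries from B3LYP-D3(BJ)/def2-SVP in the gas phase and every barrier as measured from the reactant at its lowest located minimum.

How high is the saddle point? The calculation finds a barrier that comes to 27.7 kcal/mol above the reactant at its lowest located minimum, in electronic energy at ωB97M-V/def2-TZVP//B3LYP-D3(BJ)/def2-SVP in the gas phase. The blind forecast of 29.0 kcal/mol for the barrier in electronic energy above the reactant at its lowest located minimum at ωB97M-V/def2-TZVP//B3LYP-D3(BJ)/def2-SVP in the gas phase proved 1.3 kcal/mol too high, which counts as a hit.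

That figure is one kind of energy among several for the same saddle point. Zero-point motion brings a barrier that comes to 27.0 kcal/mol above the reactant at its lowest located minimum, in electronic energy with zero-point energy at ωB97M-V/def2-TZVP//B3LYP-D3(BJ)/def2-SVP in the gas phase.

The enthalpy of activation is the heat content of the saddle point minus that of the reactant, with the zero-point and thermal terms included on both sides. For this quantity the computed value is a barrier that comes to 26.5 kcal/mol above the reactant at its lowest located minimum, in enthalpy at ωB97M-V/def2-TZVP//B3LYP-D3(BJ)/def2-SVP in the gas phase.

The free energy comes next, with a barrier that comes to 28.4 kcal/mol above the reactant at its lowest located minimum, in free energy (harmonic, 1 atm) at ωB97M-V/def2-TZVP//B3LYP-D3(BJ)/def2-SVP in the gas phase. The treatment of the low modes brings a barrier that comes to 27.9 kcal/mol above the reactant at its lowest located minimum, in free energy (low modes after Grimme, 1 atm) at ωB97M-V/def2-TZVP//B3LYP-D3(BJ)/def2-SVP in the gas phase. The standard state is the remaining choice. The harmonic treatment then has a barrier that comes to 28.4 kcal/mol above the reactant at its lowest located minimum, in free energy (harmonic, 1 M) at ωB97M-V/def2-TZVP//B3LYP-D3(BJ)/def2-SVP in the gas phase. The low-mode treatment has a barrier that comes to 27.9 kcal/mol above the reactant at its lowest located minimum, in free energy (low modes after Grimme, 1 M) at ωB97M-V/def2-TZVP//B3LYP-D3(BJ)/def2-SVP in the gas phase.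

From where is the barrier counted? The path itself offers a second zero, and that count yields a barrier that comes to 26.2 kcal/mol above the minimum at the reactant end of the path, in electronic energy at ωB97M-V/def2-TZVP//B3LYP-D3(BJ)/def2-SVP in the gas phase.

Where does the step lead?

The path ends with a -1.0 kcal/mol reaction energy between the minima at the two ends of the path, in electronic energy at ωB97M-V/def2-TZVP//B3LYP-D3(BJ)/def2-SVP in the gas phase.

The path also has a -7.9 kcal/mol reaction energy between the minima at the two ends of the path, in electronic energy at B3LYP-D3(BJ)/def2-SVP in the gas phase.

The step shows a 0.5 kcal/mol reaction energy between the reactant and the product, each at its lowest located minimum, in electronic energy at ωB97M-V/def2-TZVP//B3LYP-D3(BJ)/def2-SVP in the gas phase.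

The blind forecast of -9.0 kcal/mol for the reaction energy in electronic energy between the reactant and the product, each at its lowest located minimum at ωB97M-V/def2-TZVP//B3LYP-D3(BJ)/def2-SVP in the gas phase proved 9.5 kcal/mol too low.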